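Question: for the reaction `C[O-:3].C[CH:1](C)[Br:4]>>C[O:3][CH:1](C)C.[Br-:4]`, say which bonds change, follow them along the computed path, and give the position and the height of the transition state.

Two bonds are at stake. O3-C1 forms, and C1-Br4 breaks. The reactants are the anion `C[O-:3]`, whose formal negative charge sits on O3, and the bromide `C[CH:1](C)[Br:4]`. In the bromide, C1 carries two methyl groups, one hydrogen and Br4. The products are `C[O:3][CH:1](C)C` and `[Br-:4]`. In the ether, O3 is bonded to its own methyl group and to C1, while the negative charge now stands on the bromine, which has left as a free ion. C1 has four bonding partners on both sides of the equation, so one partner is exchanged for another at a single carbon atom, and no other bond of either molecule is touched in the drawing.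

The drawing leaves several things open. Do the two changes belong to one stage of the path or to separate ones? Where in the stretch of bond change does the transition state lie? How far has each of the two bonds come there? How high is the barrier?

Two conventions are needed for the answer. On the measure of bonding, the bond orders are of Wiberg's kind, in the IAO basis. On the energies, barriers are counted from the complex of the two partners; the geometries were optimised in that medium too; unless something else is named they are given in electronic energy, in a conductor-like polarizable continuum model of acetonitrile, at B3LYP-D3(BJ)/ma-def2-SVP (with p functions on hydrogen).

The path is now followed from the reactant end. The things to look at near the start of the stretch are the distance from O3 to C1 and the state of the bond from C1 to Br4. In the calculation, 3% into the stretch of the path in which the bonds change, the electronic energy at B3LYP-D3(BJ)/ma-def2-SVP (with p functions on hydrogen) in a conductor-like polarizable continuum model of acetonitrile stands at 5.4 kcal/mol above the complex of the two partners; O3-C1 is 2.75 Å long (bond order 0.05), C1-Br4 is 2.18 Å long (0.78).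

The question on the number of stages comes next. Along the path the bonds change in one stage.

Where is the highest point? According to the computed path, the transition state comes at 28% of the stretch of the path in which the bonds change. Judged by how far the bond changes have come, the transition state is early. Which of the two bonds has come further at that point? The bond orders show that at the transition state, O3-C1 is less advanced than C1-Br4.

Beyond the saddle point the same two distances and bond orders are the quantities to read again, now on the product side of the top. There, 49% into the stretch of the path in which the bonds change, the electronic energy at B3LYP-D3(BJ)/ma-def2-SVP (with p functions on hydrogen) in a conductor-like polarizable continuum model of acetonitrile stands at 4.3 kcal/mol above the complex of the two partners; O3-C1 is 2.22 Å long (bond order 0.41), C1-Br4 is 2.61 Å long (0.27).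

A further mark on the path is the place at which each bond has covered the middle of its own change. For the bond to oxygen, O3-C1 reaches half of its change at 55% of the stretch of the path in which the bonds change. For the bond to bromine, C1-Br4 reaches half of its change at 35% of that stretch.

What remains is the height of the top. The path itself yields a barrier of 8.1 kcal/mol in electronic energy above the complex of the two partners at B3LYP-D3(BJ)/ma-def2-SVP (with p functions on hydrogen) in a conductor-like polarizable continuum model of acetonitrile. A single-point energy on the same geometries gives a barrier of 10.3 kcal/mol in electronic energy above the complex of the two partners at ωB97M-V/def2-TZVP//B3LYP-D3(BJ)/ma-def2-SVP (with p functions on hydrogen) in a conductor-like polarizable continuum model of acetonitrile.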